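Notes to self: one step, one blind forecast. The forecaster could see the structures, the bonds that change, the level, the medium and what was asked. It could see no number of the calculation, so no energy, no distance and no bond order.

The reaction as drawn: `C[C:6](=[O:9])[CH:5]=[C:2]=[O:4].COCC[C:10](C)=[O:3]>>COCC[C@:10]1(C)[O:9][C:6](C)=[CH:5][C:2](=[O:4])[O:3]1`.

As drawn, from left to right, this step is a [4+2] cycloaddition of an alpha-oxoketene with a carbonyl compound to a 1,3-dioxin-4-one.

Partner A is `C[C:6](=[O:9])[CH:5]=[C:2]=[O:4]`, which bears C2, O4, C5, C6 and O9, and partner B is `COCC[C:10](C)=[O:3]`, which bears O3 and C10.

Reading the drawing: O9-C10 and C2-O3 are the two new bonds. C6-C5 rises to a double bond, and O9-C6, C5-C2 and C10-O3 each drop to a single bond. C2-O4 is drawn double on both sides. The drawn product is a six-membered ring. In it, C10 carries a methyl group, the methoxyethyl chain and both ring oxygens.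

The forecaster reasoned that O4 and the conjugated acetyl group would pull electron density away from C2. It reasoned that O3 with its lone pairs would be the natural nucleophile. C2-O3 was expected to be fairly well formed at the saddle point. O9 was thought to be a much weaker nucleophile. The forecaster expected O9-C10 to stay long at the saddle point, since the ketone carbon should have pyramidalized little by then. A ketone should be a poorer partner than an aldehyde, and a very reactive ketene should pull the other way. The forecaster judged the barrier from that balance. The forecaster judged the transition state central, with one bond largely made and the other only partly formed.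

Now the calculation, beginning with how high the climb goes.

What follows is electronic energy at ωB97M-V/def2-TZVP on geometries from B3LYP-D3(BJ)/def2-SVP in the gas phase wherever nothing else is named, with each barrier counted from the complex of the two partners.

For this pair the calculation arrives at an 8.1 kcal/mol barrier in electronic energy above the complex of the two partners at ωB97M-V/def2-TZVP//B3LYP-D3(BJ)/def2-SVP in the gas phase.

The blind forecast of 16.0 kcal/mol for the barrier in electronic energy above the complex of the two partners at ωB97M-V/def2-TZVP//B3LYP-D3(BJ)/def2-SVP in the gas phase lies 7.9 kcal/mol over the calculated value.

Over the whole step the path comes to a reaction energy of -23.6 kcal/mol in electronic energy between the minima at the two ends of the path at ωB97M-V/def2-TZVP//B3LYP-D3(BJ)/def2-SVP in the gas phase.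

How much does each partner pay for taking up its shape at the saddle point? The electronic distortion energy of partner B at B3LYP-D3(BJ)/def2-SVP in the gas phase, 2.9 kcal/mol, is smaller than that of partner A, 12.6 kcal/mol. Opposite these costs stands an electronic interaction energy of -18.0 kcal/mol between the two distorted partners at the transition state at B3LYP-D3(BJ)/def2-SVP in the gas phase.

Next, the orbitals of the separate partners. Partner A has the HOMO of partner A at -7.1 eV at B3LYP-D3(BJ)/def2-SVP and the LUMO of partner A at -1.7 eV at B3LYP-D3(BJ)/def2-SVP. Partner B has the HOMO of partner B at -6.7 eV at B3LYP-D3(BJ)/def2-SVP and the LUMO of partner B at -0.4 eV at B3LYP-D3(BJ)/def2-SVP. Which pairing has the narrower gap? The gap from the HOMO of partner B to the LUMO of partner A at B3LYP-D3(BJ)/def2-SVP, 5.0 eV, is smaller than the gap from the HOMO of partner A to the LUMO of partner B at B3LYP-D3(BJ)/def2-SVP, 6.6 eV.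

Back to the geometry of the saddle point. For the new bond from the acetyl oxygen to the ketone carbon, the optimised structure has an O9-C10 distance of 2.33 Å at the transition state.

The forecast of 2.20 Å for O9-C10 is 0.13 Å shorter than the calculated value and counts as a hit.

The other new bond stands in that structure with a C2-O3 distance of 2.04 Å.

The forecast of 1.78 Å for C2-O3 is 0.26 Å shorter than the calculated value.

For comparison, the ring of the product has an O9-C10 distance of 1.45 Å at the product end of the path and a C2-O3 distance of 1.38 Å.

By bond order is meant the Wiberg bond order in the IAO basis, by charge the IAO charge, at B3LYP-D3(BJ)/def2-SVP.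

With that settled, the question is how far the bonds have come. The two new bonds carry a bond order of 0.09 for O9-C10 at the transition state and a bond order of 0.23 for C2-O3. In the backbone of partner A the saddle point has a bond order of 1.17 for C6-C5, a bond order of 1.48 for C5-C2 and a bond order of 1.68 for O9-C6. The carbonyl of partner B appears with a bond order of 1.68 for C10-O3.

In terms of progress, O9-C10 stands at 10% of its change in bond order, and C2-O3 stands at 23% of its change in bond order. The two forming bonds have made 17% of their change in bond order on average.

The blind forecast that the transition state would be central does not hold: the saddle point is early.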